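How high is the barrier of this step, and how far does that number differ from one level of theory to the next?

Let us go slowly and begin with the drawing: `CC(=O)/[CH:6]=[S+:8]/[O-:7].C[C:4](C)=[CH:2]CC#N>>CC(=O)[C@@H:6]1[S:8][O:7][C@H:2](CC#N)[C:4]1(C)C`. On the left, C6 carries the acetyl group and one hydrogen and is double-bonded to S8. S8 bears the positive formal charge and holds O7, which bears the negative one. In the alkene, C4 carries two methyl groups, while C2 carries a hydrogen and the cyanomethyl group. On the right, C6, S8, O7, C2 and C4 make up a five-membered ring. Two bonds form, C6-C4 and O7-C2. C6-S8 drops to a single bond, and C4-C2 drops to a single bond as well.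

The step drawn here, read from left to right, is a 1,3-dipolar cycloaddition of a sulfine (a thiocarbonyl oxide) to an alkene. This sulfine has two forms, and this step starts from the one with the larger group on carbon across from the oxygen; its barrier and reaction energy count from that form alone.

The saddle point and the minima on both sides were optimised at B3LYP-D3(BJ)/def2-SVP, and every other level in this answer is a single point on those geometries. The saddle point has the endo shape, with the acetyl carbonyl group s-trans to the reacting C6-S8 double bond, and its reacting atoms form a ring of five atoms. Three things are open now. How high is the barrier where the geometries were found? What does the reaction energy come to there? What do both numbers read at the other levels?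

For the numbers that come next, unless the sentence names something else, read every energy as electronic energy at B3LYP-D3(BJ)/def2-SVP in the gas phase and every barrier as measured from the separated molecules. The calculation gives a 7.0 kcal/mol barrier in electronic energy above the separated molecules at B3LYP-D3(BJ)/def2-SVP in the gas phase. For the step as a whole, it yields a reaction energy that comes to -43.1 kcal/mol in electronic energy between the separate, relaxed molecules of the two sides at B3LYP-D3(BJ)/def2-SVP in the gas phase.

Now stay with one functional and change the basis set. What does B3LYP-D3(BJ)/6-31G(d) give on those structures? This single point comes to a 7.7 kcal/mol barrier in electronic energy above the separated molecules at B3LYP-D3(BJ)/6-31G(d)//B3LYP-D3(BJ)/def2-SVP in the gas phase. Beside that barrier stands a reaction energy that comes to -40.2 kcal/mol in electronic energy between the separate, relaxed molecules of the two sides at B3LYP-D3(BJ)/6-31G(d)//B3LYP-D3(BJ)/def2-SVP in the gas phase. From B3LYP-D3(BJ)/def2-SVP to B3LYP-D3(BJ)/6-31G(d)//B3LYP-D3(BJ)/def2-SVP the barrier, counted from the separated molecules, moves by 0.7 kcal/mol: the two values count as about the same; both barriers are in electronic energy in the gas phase.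

Next, take the basis set of B3LYP-D3(BJ)/def2-TZVP. Here the computed value is a 16.1 kcal/mol barrier in electronic energy above the separated molecules at B3LYP-D3(BJ)/def2-TZVP//B3LYP-D3(BJ)/def2-SVP in the gas phase. The two sides of the step are separated by a reaction energy that comes to -25.2 kcal/mol in electronic energy between the separate, relaxed molecules of the two sides at B3LYP-D3(BJ)/def2-TZVP//B3LYP-D3(BJ)/def2-SVP in the gas phase. From B3LYP-D3(BJ)/def2-SVP to B3LYP-D3(BJ)/def2-TZVP//B3LYP-D3(BJ)/def2-SVP the barrier, counted from the separated molecules, rises by 9.1 kcal/mol; both barriers are in electronic energy in the gas phase.

The last level changes functional and basis set at once. What does M06-2X/6-311+G(d,p) give? The single point on these geometries arrives at an 11.3 kcal/mol barrier in electronic energy above the separated molecules at M06-2X/6-311+G(d,p)//B3LYP-D3(BJ)/def2-SVP in the gas phase. For the step as a whole, there is a reaction energy that comes to -48.1 kcal/mol in electronic energy between the separate, relaxed molecules of the two sides at M06-2X/6-311+G(d,p)//B3LYP-D3(BJ)/def2-SVP in the gas phase. From B3LYP-D3(BJ)/def2-SVP to M06-2X/6-311+G(d,p)//B3LYP-D3(BJ)/def2-SVP the barrier, counted from the separated molecules, rises by 4.3 kcal/mol; both barriers are in electronic energy in the gas phase. Outside that comparison, for steps of this kind the more reliable ωB97M-V/def2-TZVP puts the reaction energy about 12 kcal/mol higher than M06-2X/6-311+G(d,p) does, which would make it about -36 kcal/mol for this step. ωB97M-V/def2-TZVP also gives this step a barrier of 19.3 kcal/mol.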